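`[CoH:3]<-1(<-[CH2:4]=[CH:5]1[C@@]1(C=C2C(=O)O[C@]34[C@]2(OC([C@H]3C(C)(CCC4)C)=O)CC1)C)(<-[C-]#[O+])(<-[C-:1]#[O+])<-[C-]#[O+]`

We begin with the organic partner, a polycyclic dilactone whose vinyl group, C4-C5, hangs from a ring carbon that also carries a methyl group, and that vinyl group is held side-on by Co3, the metal that also carries the hydride H3. The ring carbon belongs to a cyclohexene ring, and the far end of the molecule holds a cyclohexane ring with two methyl groups on one carbon, with the lactones lying between the two rings. The ring alkene stays off the metal, and the vinyl group alone touches Co3. Here is the step on our board: `[CoH:3]<-1(<-[CH2:4]=[CH:5]1[C@@]1(C=C2C(=O)O[C@]34[C@]2(OC([C@H]3C(C)(CCC4)C)=O)CC1)C)(<-[C-]#[O+])(<-[C-:1]#[O+])<-[C-]#[O+]>>[Co:3](<-[C-:1]#[O+])(<-[C-]#[O+])(<-[C-]#[O+])[CH2:4][CH2:5][C@]1(CC[C@@]23C(=C1)C(O[C@@]13CCCC(C)(C)[C@@H]1C(=O)O2)=O)C`. In the starting complex Co3 carries three carbon monoxide ligands. What happens here is an insertion of an alkene into a cobalt-hydrogen bond that gives the linear alkyl. C5-H3 forms while Co3-H3 and Co3-C5 turn into an agostic contact. The drawing leaves it out, but at the end H3 and C5 are still held by Co3, an agostic contact. Both energies and geometries come from OrbMol v2, which is a neural network potential; OrbMol v2 was fitted to ωB97M-V/def2-TZVPD, and a small network trained at that level on like steps corrected geometries and energies alike. The complex was treated as a singlet at all three points.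

The forecaster had the structures, the type of step, the method and a remark on the start, but no number. The forecaster read the carbonyl opposite the hydride as a strong pull that kept the metal-hydrogen bond reactive. It judged that the alkene lay in the belt shared with the other two carbonyls and had to turn until C5 eclipsed that bond, paying for the electrons the metal stopped returning to the alkene. It reasoned that hydrogen transfer from so electron-rich a metal would then be easy, through an early saddle in which H3 bent toward C5 while staying near cobalt. It expected the ring carbon beside C5 to hinder the turn only a little, as the hydrogen went to C5 and the metal stayed on the unhindered C4. For the outcome, it reasoned that the metal lost the donation of the alkene, while a hydrogen on C5 returned as a contact and won back much of that loss, leaving the step slightly uphill.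

Now we turn to the calculation, and we put the energies up first. Energies are gas-phase electronic energy, counted from the starting minimum. We get a 6.4 kcal/mol barrier. A single starting conformer underlies the barrier. The step ends 3.0 kcal/mol below its start, and we read 9.4 kcal/mol for the reverse step. Electronic energies contain no zero-point energy, while a hydrogen moves in this step.

Next we draw the geometry. The alkene starts turned across the bond from Co3 to H3 and must line up on the way. On Co3, C1 starts opposite H3, and at the end it stands beside H3. How far has the hydrogen travelled? C5-H3 runs from 1.68 Å at the saddle to 1.17 Å after the step, and before the step Co3-H3 is 1.47 Å, at the saddle point 1.49 Å, after the step 1.75 Å. We give the metal contacts their own column. Co3-C5 goes from 2.10 Å before the step to 2.16 Å in the transition state and to 2.23 Å after the step. Co3-C4 passes from 2.08 Å at the transition state to 1.96 Å after the step, and C5-C4 is 1.39 Å before the step, 1.40 Å at the transition state and 1.50 Å after the step. We also follow carbonyl C1 on the board. Co3-C1 comes to 1.78 Å in the transition structure, against 1.84 Å before the step and 1.77 Å after the step, and the angle Co3-H3-C5 measures 86° at the transition state. Forms with the ligands rearranged were not computed. No other reactive group of the molecule was examined.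

We end on the tally for the forecaster. The forecast of 9.0 kcal/mol for the barrier proved 2.6 kcal/mol too high. On the end minus the start the forecaster offered 3.0 kcal/mol, which is 6.0 kcal/mol too high. The guess for C5-H3 in the transition structure, 1.70 Å, ended up 0.02 Å too long, and on Co3-H3 at the transition state the forecaster offered 1.53 Å, which is 0.04 Å too long. Which carbon ends on cobalt was set by the drawing and not found by the calculation.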